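`Oc1cc[nH:4]c1[NH2:7]`

Hydrogen H4 sits on the ring nitrogen N4 and an amino group, with its nitrogen N7, sits on the neighbouring ring carbon in `Oc1cc[nH:4]c1[NH2:7]>>Oc1cc[n:4][c-]1[NH3+:7]`. A hydrogen-nitrogen bond forms and a hydrogen-nitrogen bond breaks: this pattern the step shares with the other members of its class, steps that start from one molecule, all from two public data sets, all recomputed alike. Of a structure only the changing bonds, and which of them have an atom in common, decide on membership; 10 non-hydrogen atoms is the largest member's size. The reactant is a five-membered ring of four carbons and one nitrogen. The carbon with the amino group is also bonded to a carbon with a hydroxyl group, and two ring carbons with one hydrogen each lead from there back to the nitrogen. N4 and N7 are both bonded to that amino-bearing ring carbon, which carries no hydrogen of its own, and N7 starts out with two hydrogens. H4 has to pass from one nitrogen to the other across that carbon: N4-H4 breaks and N7-H4 forms, and the two changing bonds have H4 as their common atom. The product, `[NH3+:7][c-]1[n:4]ccc1O`, has a third hydrogen on N7, which bears a formal positive charge, a formal negative charge on the ring carbon between N4 and N7, and a bare ring nitrogen at N4. Gas phase, electronic energies, barriers from the minimum at the reactant end of the path; the geometries come from B3LYP-D3(BJ)/def2-SVP. +1.3 kcal/mol: by so much this step's barrier moves from B3LYP-D3(BJ)/def2-SVP, 51.9 kcal/mol, to ωB97M-V/def2-TZVP, 53.2 kcal/mol. Over 75 steps of the class, computed alike, that change has a median of +1.8 kcal/mol; its middle eight tenths run from -1.5 kcal/mol to +3.0 kcal/mol: this step lies inside that span. The class moves by +1.8 kcal/mol in the median, by less than its allowance; on a single step the median may help or not; what carries over to a next step computed alike is the barrier at B3LYP-D3(BJ)/def2-SVP plus the class's median, with an allowance of 3.3 kcal/mol, as an estimate of the barrier at ωB97M-V/def2-TZVP: in the class itself that held for eight of ten or more of the steps. Left as it stands, this step's 51.9 kcal/mol at B3LYP-D3(BJ)/def2-SVP lies 1.3 kcal/mol from its barrier at ωB97M-V/def2-TZVP; adding the median gives 53.7 kcal/mol and leaves 0.5 kcal/mol: within the allowance. This step belongs to the 75 steps counted.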